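`Br[C:4]([O:3][CH2:1][CH:6]=[CH2:2])=[CH2:9]`

Two bonds carry the change: C9-C2 forms and O3-C1 breaks. In the reactant `Br[C:4]([O:3][CH2:1][CH:6]=[CH2:2])=[CH2:9]` the oxygen O3 links the allyl carbon C1 to the bromine-bearing carbon C4, and each side of this oxygen holds a terminal methylene group, C2 on the allyl side and C9 on the vinyl side. Joining these two ends while the allyl carbon leaves the oxygen moves every double bond along by one place. C4-O3 rises to a double bond and C1-C6 rises to a double bond; C9-C4 drops to a single bond and C6-C2 drops to a single bond. The product `Br[C:4](=[O:3])[CH2:9][CH2:2][CH:6]=[CH2:1]` is thus an acyl bromide with a new terminal alkene at C1. At the saddle point the reacting atoms C1, C6, C2, C9, C4 and O3 form a ring of six atoms in a chair shape.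

How high does this saddle point lie above the reactant, and how does the number depend on the level at which the energy is evaluated? The convention comes before any energy: the level is B3LYP-D3(BJ)/def2-SVP in the gas phase and the energies are given in electronic energy, unless something else is named; a barrier is counted from the reactant at its lowest located minimum. The saddle point and the minima on both sides were optimised at that level, and every other level enters as a single point on those structures. Across the five levels, keeping the structures of the saddle point and of the minima on both sides as B3LYP-D3(BJ)/def2-SVP gave them, the barrier in electronic energy above the reactant at its lowest located minimum in the gas phase is 16.9 kcal/mol at B3LYP-D3(BJ)/def2-SVP, 17.1 kcal/mol at B3LYP/6-31G(d), 15.7 kcal/mol at B3LYP-D3(BJ)/def2-TZVP, 19.6 kcal/mol at PBE0-D3(BJ)/def2-SVP and 18.4 kcal/mol at PBE0-D3(BJ)/def2-TZVP.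

How much energy does the rearrangement release? At the geometry's own level the calculation gives a -30.9 kcal/mol reaction energy in electronic energy between the separate, relaxed molecules of the two sides at B3LYP-D3(BJ)/def2-SVP in the gas phase. The single point that is taken up next yields a -32.1 kcal/mol reaction energy in electronic energy between the separate, relaxed molecules of the two sides at B3LYP/6-31G(d)//B3LYP-D3(BJ)/def2-SVP in the gas phase. Next comes a -30.5 kcal/mol reaction energy in electronic energy between the separate, relaxed molecules of the two sides at B3LYP-D3(BJ)/def2-TZVP//B3LYP-D3(BJ)/def2-SVP in the gas phase. The remaining two levels supply a -32.0 kcal/mol reaction energy in electronic energy between the separate, relaxed molecules of the two sides at PBE0-D3(BJ)/def2-SVP//B3LYP-D3(BJ)/def2-SVP in the gas phase and a -31.4 kcal/mol reaction energy in electronic energy between the separate, relaxed molecules of the two sides at PBE0-D3(BJ)/def2-TZVP//B3LYP-D3(BJ)/def2-SVP in the gas phase.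

The shifts of the barrier against the geometry's own level are taken in the same order. Going from B3LYP-D3(BJ)/def2-SVP to B3LYP/6-31G(d)//B3LYP-D3(BJ)/def2-SVP, in electronic energy in the gas phase, moves the barrier, counted from the reactant at its lowest located minimum, by 0.2 kcal/mol, which counts as about the same. Going from B3LYP-D3(BJ)/def2-SVP to B3LYP-D3(BJ)/def2-TZVP//B3LYP-D3(BJ)/def2-SVP, in electronic energy in the gas phase, lowers the barrier, counted from the reactant at its lowest located minimum, by 1.2 kcal/mol. Going from B3LYP-D3(BJ)/def2-SVP to PBE0-D3(BJ)/def2-SVP//B3LYP-D3(BJ)/def2-SVP, in electronic energy in the gas phase, raises the barrier, counted from the reactant at its lowest located minimum, by 2.7 kcal/mol. Going from B3LYP-D3(BJ)/def2-SVP to PBE0-D3(BJ)/def2-TZVP//B3LYP-D3(BJ)/def2-SVP, in electronic energy in the gas phase, raises the barrier, counted from the reactant at its lowest located minimum, by 1.6 kcal/mol.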